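Start with what sits on the reacting atoms. The first partner is `CC(=O)[C:1]#[N+:4][O-:8]`: C1 carries an acetyl group and is triply bonded to N4, which bears the formal positive charge, and O8 at the end bears the negative one. The second partner is `C[C:5](C(F)(F)F)=[CH2:7]`: C5 holds both a methyl group and a trifluoromethyl group, while C7 is a plain methylene end. The product is `CC(=O)[C:1]1=[N:4][O:8][CH2:7][C@:5]1(C)C(F)(F)F`, a ring of five members in which C5 has become a carbon with four different neighbours.

Reading the drawings against each other, C1-C5 forms and O8-C7 forms. The triple bond C1-N4 drops to a double bond, and the double bond C5-C7 drops to a single bond. In the transition state the reacting atoms form a ring of five atoms.

That leaves several things open. How high is the climb? Where on the path does the top lie? Do the bond changes come in one go, or is there a pause between them? How long are the two new bonds at different places along the way?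

Two conventions are needed to follow the path. On energies, unless something else is named, an energy here is an electronic energy at B3LYP-D3(BJ)/def2-SVP in the gas phase, and a barrier is counted from the complex of the two partners. On bonding, the bond orders are of Wiberg's kind, in the IAO basis and the charges are IAO charges.

Look now at the gaps between the carbon of the nitrile oxide and the substituted alkene carbon, and between the oxygen and the methylene end, near the reactant end of the path: 3% into the stretch of the path in which the bonds change, the electronic energy at B3LYP-D3(BJ)/def2-SVP in the gas phase stands at 10.9 kcal/mol above the complex of the two partners; C1-C5 is 2.59 Å long (bond order 0.06), O8-C7 is 2.57 Å long (0.06).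

The next thing to look for is the top. In the calculation, the transition state comes at 35% of the stretch of the path in which the bonds change, and judged by how far the bond changes have come, the transition state is early. The two gaps there are worth seeing side by side: 35% into the stretch of the path in which the bonds change, the electronic energy at B3LYP-D3(BJ)/def2-SVP in the gas phase stands at 16.6 kcal/mol above the complex of the two partners; C1-C5 is 2.25 Å long (bond order 0.28), O8-C7 is 2.29 Å long (0.24).

What about the manner in which the bonds change? According to the computed bond orders, along the path the bonds change in one stage. Each new bond has its own midpoint: C1-C5 reaches half of its change at 49% of the stretch of the path in which the bonds change, and O8-C7 reaches half of its change at 55% of that stretch.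

Past the top, the thing to watch is what the ring looks like on the product side, again through the same two contacts: 76% into the stretch of the path in which the bonds change, the electronic energy at B3LYP-D3(BJ)/def2-SVP in the gas phase stands at 4.7 kcal/mol below the complex of the two partners; C1-C5 is 1.79 Å long (bond order 0.80), O8-C7 is 1.87 Å long (0.69).

That leaves the height of the climb. The path's own top corresponds to a 16.6 kcal/mol barrier in electronic energy above the complex of the two partners at B3LYP-D3(BJ)/def2-SVP in the gas phase. Re-evaluating the energies on the same geometries yields a 19.1 kcal/mol barrier in electronic energy above the complex of the two partners at ωB97M-V/def2-TZVP//B3LYP-D3(BJ)/def2-SVP in the gas phase.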